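`CO[C:6]1=[C:1](C)[CH2:9][CH:4]=[CH:3][CH2:11]1`

A methyl group on C1 and a methoxy group on C6 stand next to the reacting carbons C9 and C11 in `CO[C:6]1=[C:1](C)[CH2:9][CH:4]=[CH:3][CH2:11]1>>CO[c:6]1[c:1](C)[cH:9][cH:4][cH:3][cH:11]1.[H][H]`. As drawn, from left to right, this step is a loss of dihydrogen from a cyclohexa-1,4-diene to an arene. The reactant is built on a six-membered ring. In that ring, C1-C6 and C3-C4 are drawn as double bonds, and C9 and C11 are methylene carbons, each bearing two hydrogens. C9 lies between C1 and C4, and C11 lies between C6 and C3. The product side holds two molecules: dihydrogen, made of H9 and H11, and the arene, a benzene ring with the methoxy group on C6 and the methyl group on the neighbouring C1. Two bonds break, C9-H9 and C11-H11, and one new bond forms, H9-H11. C9 and C11 each bear one hydrogen in the arene, where C9-C1, C9-C4, C6-C11, C11-C3, C1-C6 and C3-C4 are all drawn as arene ring bonds. Reaction energies are differences between the separate, relaxed molecules of the two sides; the comparison is of electronic energies in the gas phase; only the level of the energy changes: the geometries are those of B3LYP-D3(BJ)/def2-SVP. This step's reaction energy is -5.0 kcal/mol at B3LYP/def2-SVP and -3.7 kcal/mol at B3LYP-D3(BJ)/def2-SVP, a shift of +1.3 kcal/mol. For this class (117 counted steps), the median shift is +1.3 kcal/mol, with eight of ten between +1.2 kcal/mol and +1.9 kcal/mol; this step, one of those counted, lies inside that span. Given a further step of the class, the estimate of the reaction energy at B3LYP-D3(BJ)/def2-SVP is the value at B3LYP/def2-SVP plus 1.3 kcal/mol, allowing 0.6 kcal/mol (how far the span above reaches from its median); the margin is on the shift between the two levels alone, not on how accurate either level is. Worked on this step, -5.0 kcal/mol plus 1.3 kcal/mol makes -3.7 kcal/mol: the value at B3LYP-D3(BJ)/def2-SVP, to the tenth.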